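Start with the groups on the reacting atoms. The azide `FC(F)(F)c1ccc([N:6]=[N+:3]=[N-:5])cc1` has three nitrogens in a row: N6 bears the aryl ring, which has a trifluoromethyl group at its far end, N3 sits in the middle with a formal positive charge, and N5 is the free terminus with a formal negative charge. The alkene `C/[CH:8]=[CH:2]/[N+](=O)[O-]` has two carbons that react. C2 bears the nitro group and C8 bears a methyl group.

Which bonds can be made? Each end of the azide must find one carbon of the alkene, and a ring of five atoms is drawn in either product. On the nitro-bearing carbon at terminal nitrogen path, N5-C2 forms and N6-C8 forms, giving `C[C@@H:8]1[C@@H:2]([N+](=O)[O-])[N:5]=[N:3][N:6]1c1ccc(C(F)(F)F)cc1`. On the nitro-bearing carbon at substituted nitrogen path, N6-C2 forms and N5-C8 forms, giving `C[C@H:8]1[N:5]=[N:3][N:6](c2ccc(C(F)(F)F)cc2)[C@@H:2]1[N+](=O)[O-]`. In both products the alkene bond is drawn single, N6-N3 has also dropped from double to single, and a double bond remains between N3 and N5.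

What would one expect from the structures alone? The forecaster pictured the azide as the partner that gives electrons and the nitroalkene as the one that takes them. It mistook N5 for the nucleophilic end, which in an azide is the substituted nitrogen, here N6, and reasoned that the trifluoromethyl group would sharpen the supposed contrast between the two ends. The forecaster thought that the nitro group would make C8 the electrophilic carbon, and that C2 would be the place for negative charge to collect. From its mistaken premise about N5, the forecaster argued that joining N5 to C8 would be the pairing that suits both partners, and that the other pairing would work against their polarization. The forecaster expected that the substituted-nitrogen path would have the clearly lower barrier.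

For the energies a convention is needed: barriers are counted from the separated molecules; unless something else is named they are given in electronic energy, in the gas phase, at ωB97M-V/def2-TZVP//B3LYP-D3(BJ)/def2-SVP. On the question of the two barriers, the blind forecast that the nitro-bearing carbon at substituted nitrogen path would have the lower barrier does not hold: the barrier in electronic energy above the separated molecules at ωB97M-V/def2-TZVP//B3LYP-D3(BJ)/def2-SVP in the gas phase on the nitro-bearing carbon at substituted nitrogen path, 19.3 kcal/mol, and that on the nitro-bearing carbon at terminal nitrogen path, 18.5 kcal/mol, are about the same.

How do the two saddle points look? For the words that follow, by bond order is meant the Wiberg bond order in the IAO basis, by charge the IAO charge, at B3LYP-D3(BJ)/def2-SVP. The optimised saddle point of one path shows N6-C8 at 2.09 Å and N5-C2 at 2.17 Å at the transition state of the nitro-bearing carbon at terminal nitrogen path, and at the transition state of the nitro-bearing carbon at terminal nitrogen path, N6-C8 and N5-C2 are about equally far along. The other saddle point, where the reacting atoms form a ring of five atoms, has N6-C2 at 2.12 Å and N5-C8 at 2.02 Å at the transition state of the nitro-bearing carbon at substituted nitrogen path. As to the position along the way, the transition state is early in both paths.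

Where does the charge sit on the two carbons? The calculation finds a charge of -0.13 e on C2 at the transition state of the nitro-bearing carbon at terminal nitrogen path and a charge of -0.05 e on C8. The rival saddle point carries a charge of -0.08 e on C2 at the transition state of the nitro-bearing carbon at substituted nitrogen path and a charge of -0.10 e on C8. On the nitrogen ends, the two paths are about the same in the charge on N6 and the charge on N5, all at the transition state.

What do the products say? For the energy of the whole step, the reaction energy in electronic energy between the separate, relaxed molecules of the two sides at ωB97M-V/def2-TZVP//B3LYP-D3(BJ)/def2-SVP in the gas phase on the nitro-bearing carbon at substituted nitrogen path, -31.2 kcal/mol, is lower than that on the nitro-bearing carbon at terminal nitrogen path, -27.6 kcal/mol.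

Does the geometry's own level tell the paths apart? There, the barrier in electronic energy above the separated molecules at B3LYP-D3(BJ)/def2-SVP in the gas phase on the nitro-bearing carbon at substituted nitrogen path, 12.8 kcal/mol, and that on the nitro-bearing carbon at terminal nitrogen path, 12.8 kcal/mol, are about the same.

What remains is the gap between the two barriers from the common zero: the barrier in electronic energy above the separated molecules at ωB97M-V/def2-TZVP//B3LYP-D3(BJ)/def2-SVP in the gas phase of the nitro-bearing carbon at terminal nitrogen path and that of the nitro-bearing carbon at substituted nitrogen path lie 0.8 kcal/mol apart, which counts as about the same. The nitro-bearing carbon at terminal nitrogen path and the nitro-bearing carbon at substituted nitrogen path lie too close to name a winner.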